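The ring in which the bonds change at the saddle point of this step holds five reacting atoms, three nitrogens of the azide and two carbons of the alkene, labelled in the reaction as drawn: `C[N:2]=[N+:7]=[N-:6].COC[C:3](C(=O)OC)=[CH2:9]>>COC[C@@:3]1(C(=O)OC)[N:2](C)[N:7]=[N:6][CH2:9]1`. Read the azide `C[N:2]=[N+:7]=[N-:6]` along its chain. N2 carries the methyl group, N7 is the central nitrogen with a formal positive charge, and N6 is the terminal nitrogen with a formal negative charge. The alkene `[CH2:9]=[C:3](COC)C(=O)OC` has two unlike ends. C9 is a methylene end, while C3 bears no hydrogen and carries two groups, a methoxymethyl group and the ester group. Each partner offers two ends to the other, so two ways of joining them can be drawn. The step under discussion is the one in which the methyl-bearing nitrogen meets the substituted carbon and the terminal nitrogen meets the methylene end.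

N2-C3 forms and N6-C9 forms in the same step, and these are the two new bonds. They close the five-membered ring of the product `COC[C@:3]1(C(=O)OC)[CH2:9][N:6]=[N:7][N:2]1C`, which runs through N2, N7, N6, C9 and C3. C3-C9 drops to a single bond, and N2-N7 drops to a single bond. N7-N6 stands as a double bond in both drawings. The formal charges on N7 and N6 are gone in the product, which is drawn neutral at every atom. C3 now carries four different neighbours, and the drawing of the product fixes its configuration. In the optimised transition state the ester carbonyl group is s-trans to the reacting C3-C9 double bond.

How high is the barrier of this step, and how far does the figure differ between settings for one and the same set of structures?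

Energies are electronic, at B3LYP-D3(BJ)/def2-SVP; the barrier is counted from the complex of the two partners; each number in a solvent rests on single points at the gas-phase geometries and is set against the gas phase; 0.5 kcal/mol or less counts as about the same. The calculation gives this step a barrier of 17.8 kcal/mol in the gas phase. With the conductor-like model, acetonitrile leaves the barrier unchanged to the tenth of a kcal/mol; toluene leaves it unchanged to the tenth of a kcal/mol: both count as about the same as in the gas phase. With SMD, acetonitrile lowers the barrier by 0.7 kcal/mol; toluene lowers it by 0.8 kcal/mol. Between the conductor-like model and SMD the barrier differs most for toluene: by 0.8 kcal/mol, SMD's being the lower. Charges are IAO charges. The labelled atoms are N2, N7 and N6 of the azide chain and C3 and C9 of the alkene; N2-C3 and N6-C9 form at them, while N2-N7 and C3-C9 drop to single bonds. At the transition state the labelled atoms bear 0.31 e less charge, signs aside, than at the reactant end of the path. In every 100 steps computed alike whose labelled atoms bear over 0.10 e less charge, signs aside, at the transition state, acetonitrile in the conductor-like model lowers the barrier in 31, raises it in 33 and leaves it about the same in 36: this step belongs to the 36 with about the same barrier; in SMD acetonitrile lowers this step's barrier.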